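`O=[C:5]=[CH:8]Cl.C1COC([CH:6]=[O:2])O1`

Two bonds have to be made here. C8-C6 forms between the end carbon of the ketene and the aldehyde carbon, and C5-O2 forms between the central carbon of the ketene and the aldehyde oxygen. Nothing breaks outright: C8-C5 drops to a single bond, and C6-O2 drops to a single bond.

The first partner is chloroketene, `O=[C:5]=[CH:8]Cl`. Its backbone runs from the oxygen through C5 to C8, with a double bond on each side of C5. C5 carries no other group, while C8 carries the chlorine and one hydrogen.

The second partner is an aldehyde, `C1COC([CH:6]=[O:2])O1`, with a formyl group on a dioxolane ring. The formyl carbon, C6, is double-bonded to O2 and carries one hydrogen. Its remaining bond goes to the acetal carbon of the ring, which stands between the two ring oxygens. The dioxolane is a five-membered ring of two oxygens and three carbons, and two methylene groups complete it.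

The product is `O=[C:5]1[C@@H:8](Cl)[C@H:6](C2OCCO2)[O:2]1`, a lactone. Its new ring has four members, three carbons and one oxygen. Going round it, the atoms are C5, C8, C6 and O2, and O2 closes back onto C5. C5 keeps the oxygen it brought from the ketene, now as the lactone carbonyl. The chlorine and its hydrogen stay on C8, directly next to that carbonyl carbon. C6 is now a ring carbon between C8 and the ring oxygen O2, and it still holds its hydrogen and the dioxolane. The dioxolane comes through intact, as a substituent on the new ring, and its two oxygens stay outside that ring. As drawn, the product has two stereocentres, C8 and C6, on neighbouring ring positions.

36 reactions that we have computed ourselves make up a card of this reaction's class: each, as drawn, a [2+2] cycloaddition of a ketene with a carbonyl compound to a beta-lactone, each with a path that joins its two ends; all of them pair a monosubstituted ketene with an aliphatic aldehyde, and vary in the group on the ketene's end carbon and in the group that bears the formyl group. At ωB97M-V/def2-TZVP//B3LYP-D3(BJ)/def2-SVP in the gas phase, all energies are electronic; a barrier counts from the separated molecules. From 11.7 kcal/mol to 22.3 kcal/mol run the middle eight tenths of the card's barriers; the median of all is 17.1 kcal/mol. Tried on its own members, each left out in turn, the median of the others misses the calculated barrier by 3.3 kcal/mol on the mean; 44% of these estimates lie within two kcal/mol. Made without this reaction, the estimate is 17.2 kcal/mol. The calculation gives a barrier of 15.9 kcal/mol. This barrier lies inside the span in which eight of ten of the card's barriers lie. At 1.3 kcal/mol too high, the estimate's miss is smaller than the card's mean error of 3.3 kcal/mol. At the saddle point, for C8-C6 eight of ten of the card's reactions have 2.17 Å to 2.48 Å, the card estimates 2.31 Å, and the calculation gives 2.29 Å; for C5-O2 eight of ten of the card's reactions have 1.66 Å to 1.99 Å, the card estimates 1.88 Å, and the calculation gives 1.85 Å. As judged by how far its bonds have changed, the saddle point is early.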